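`C/[N:6]=[N+:7](\C)[N-:2]C(=O)CC#N.FC(F)[C:5]#[CH:9]>>C[N:6]1[N:7](C)[N:2](C(=O)CC#N)[C:5](C(F)F)=[CH:9]1`

`C/[N:6]=[N+:7](\C)[N-:2]C(=O)CC#N.C[C:5]#[CH:9]>>C[N:6]1[N:7](C)[N:2](C(=O)CC#N)[C:5](C)=[CH:9]1`

The two reactions shown share their class: either one, taken from left to right as drawn, is a 1,3-dipolar cycloaddition of an azimine to an alkyne.

Both members start from the same azimine, a chain of three nitrogens: N6, N7 and N2. N6 and N7 each carry a methyl group, and N2 carries the acyl group that ends in a cyano group. As drawn, N6 and N7 share a double bond, N7 has the positive formal charge and N2 the negative one. The other molecule on the left-hand side of each reaction is a terminal alkyne, with a triple bond between C5 and C9 and a hydrogen on C9. The right-hand side of each reaction is a single molecule with a ring of five atoms, N6, N7, N2, C5 and C9, and with no formal charges. Two bonds form: N6-C9 and N2-C5. The N6-N7 double bond drops to a single bond. C9-C5 is a triple bond on the left-hand side and a double bond on the right-hand side. No pair of bonded atoms comes apart. The one group that is changed sits on C5: a difluoromethyl group in the difluoromethyl member, a methyl group in the methyl member. On the left-hand side it stands directly on an end of the triple bond. On the right-hand side it stands on the same atom, now a ring atom bonded to N2, so on both sides the group is attached to an atom whose bonds change.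

Lower means more negative or less positive, and a lower member is named only where the two differ by more than 1.0 kcal/mol; what is compared throughout is the electronic reaction energy in the gas phase; one definition serves both members: right-hand side less left-hand side, taken between the separate, relaxed molecules of the two sides; the four numbers rest on the structures optimised at B3LYP-D3(BJ)/def2-SVP.

At B3LYP-D3(BJ)/def2-SVP the reaction energy of the difluoromethyl member is -67.4 kcal/mol and that of the methyl member -61.9 kcal/mol: a difference of 5.5 kcal/mol, and the difluoromethyl member lies lower.

Taken at ωB97M-V/def2-TZVP, the reaction energy is -64.9 kcal/mol in the difluoromethyl member's case and -60.6 kcal/mol in the methyl member's; the difluoromethyl member's reaction energy is the lower of the two, by 4.3 kcal/mol.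

The difference, the methyl member's reaction energy less the difluoromethyl member's, is itself a reaction energy: that of a formal exchange, the methyl member's reaction run forwards and the difluoromethyl member's run backwards.

The difluoromethyl member's reaction energy shifts by +2.5 kcal/mol between B3LYP-D3(BJ)/def2-SVP and ωB97M-V/def2-TZVP; the methyl member's shifts by +1.3 kcal/mol; the difference was +5.5 kcal/mol and becomes +4.3 kcal/mol: a change of 1.2 kcal/mol.

For this class the count runs over 570 pairs, which draw on 377 reactions: a reaction energy shifts by 1.6 kcal/mol in the median, a difference by 1.1 kcal/mol (sizes only); eight in ten differences change by 2.0 kcal/mol at most; 447 pairs can be ranked at B3LYP-D3(BJ)/def2-SVP, and at ωB97M-V/def2-TZVP the ranking is unchanged in 417, reversed in 1 and lost, as too close, in 29; that count includes this pair.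

Looking ahead to the next pair of this class, take the difference as it stands at B3LYP-D3(BJ)/def2-SVP and use that value at ωB97M-V/def2-TZVP: eight pairs out of ten stay within 2.0 kcal/mol; in 417 of the 447 ranked pairs the lower member stays the same; single reaction energies are shifted more, but less than twice as much: 1.6 kcal/mol against 1.1 kcal/mol in the median; agreement between the two settings is counted; the accuracy of either level is a separate matter.

This pair: a change of 1.2 kcal/mol in the difference, within the 2.0 kcal/mol that covers eight pairs in ten; the difluoromethyl member stays the lower member, at B3LYP-D3(BJ)/def2-SVP and at ωB97M-V/def2-TZVP.

How often such an estimate holds was counted on some computed cases of the class; for further cases it may hold less often.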